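How high is the barrier for this step, and how close can someone come by reading the structures alone?

Let us begin with what the forecaster could see: the structures of the reactants and products, the bonds that change, the level of calculation and the medium. It could see no number from the calculation. Here is the step as drawn: `C1(CCOCC1)CNc1c2c(ccc1)cc(c[n:6]2)S(c1ccc(cc1)Cl)(=O)=O.C[CH2:9][Br:8]>>C1CC(CCO1)CNc1cccc2c1[n+:6]([CH2:9]C)cc(S(c1ccc(cc1)Cl)(=O)=O)c2.[Br-:8]`

As drawn, the step is a halide displacement at carbon by the ring nitrogen of a pyridine-type heteroarene.

In the substrate, N6 is the ring nitrogen. In the bromoethane, C9 is the methylene carbon that carries Br8. N6-C9 forms and C9-Br8 breaks, and the products are a cation and bromide.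

The forecaster reasoned that two neutral partners would give a cation and an anion. It expected only the attraction within the pair and the large polarisable cation to support that charge separation. It expected the methyl group of the bromoethane to resist the backside approach to C9. It reasoned that the sulfonyl group would lower the nucleophilicity of N6, and it expected the amino group to give some donation back. It thought the amino group beside N6 would hinder the approach, and it thought a contact between the amino hydrogen and the nitrogen lone pair would have to be partly given up. It judged that the fused ring would add hindrance on that side. It assumed the large framework would help carry the positive charge, and it assumed the amino hydrogen might gain some attraction to the departing bromide. It concluded that the features raising the barrier would outweigh these helps. It expected C9-Br8 to be substantially stretched at the transition state, and it expected N6-C9 to be clearly longer than the bond in the product.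

Now we turn to the calculation. The source of energies and geometries is OrbMol v2, which is a neural network potential. The zero is the partners' complex, in gas-phase electronic energy, unless noted.

Take the carbon-bromine bond. The optimised structures have C9-Br8 measuring 1.96 Å at the reactant end of the path and C9-Br8 measuring 2.60 Å at the saddle. The forecast of 2.55 Å for C9-Br8 lay 0.05 Å too short.

For the new bond, the computed structures place N6-C9 measuring 1.50 Å at the path's end beside N6-C9 measuring 1.91 Å at the saddle. The forecast of 2.00 Å for N6-C9 was 0.09 Å too long.

Next we can ask how far each bond has changed. GFN2-xTB supplied charges and Wiberg bond orders. The saddle point has an N6-C9 bond order of 0.44 in the transition structure and a C9-Br8 bond order of 0.43. Its geometry shows N6-C9-Br8 at 166° in the transition structure.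

That leaves the energy. The step comes with a barrier of 40.1 kcal/mol. The blind forecast of 33.0 kcal/mol for the barrier was 7.1 kcal/mol too low. The barrier comes from a single initial conformer. The potential imitates ωB97M-V/def2-TZVPD.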